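On seeing `CC(C)(C)O[C@:9](Oc1ccccc1)([N@H+:2]1C[C@@H](CN/N=C/c2ccc(C#Cc3ccccc3)s2)C[C@@H](C(=O)O)C1)[O-:3].[c:5]1([nH:6]cccc1)=[O:10]>>c1c(C#Cc2ccccc2)sc(c1)/C=N/NC[C@H]1C[C@H](C[N:2](C1)[C@@:9](OC(C)(C)C)([OH:3])Oc1ccccc1)C(=O)O.[OH:10][c:5]1[n:6]cccc1`, the forecaster thought of an acidic hydrogen on N2 and a strongly basic oxygen at O3, both on groups attached to C9. As drawn, C9 carries a tert-butoxy group, a phenoxy group, O3 and the ring nitrogen N2. In the reactants, N2 bears H2 and a formal positive charge, while O3 bears a formal negative charge. The pyridone has H6 on N6 and O10 on C5. In the products, the former H6 sits on O3 and the former H2 on O10, and both formal charges are gone. The bonds O3-H6 and H2-O10 form, and N2-H2 and N6-H6 break. In kind, the step is a proton relay by way of 2-pyridone which converts a zwitterionic tetrahedral adduct into the neutral one.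

The forecaster pictured the pyridone as a bridge between N2 and O3, with H6 aimed at O3 and O10 aimed at H2. It reasoned that two strong contacts would hold the reactants together and compress the distances between the heavy atoms. Little heavy-atom reorganisation should be needed because this bridge would be preorganised. The forecaster expected the barrier to be chiefly the cost of tightening the cycle and moving the protons. The forecaster judged the naked alkoxide at O3 to be the strongest base present. It expected H6 to sit closer to O3 than to N6 in the transition state, with O3-H6 stretched beyond a finished hydroxyl bond but well formed. The forecaster reasoned that H2 would be drawn strongly to O10 only once the pyridone had taken on pyridonate character. Its distance to O10 should then be clearly longer than a normal bond.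

Structures and energies rest on OrbMol v2, a neural network potential. The measure is gas-phase electronic energy, from the minimum on the reactant side; in that minimum the molecules form one complex. Across the step the computation yields a -0.2 kcal/mol reaction energy, from start to end of the path, where the products remain together as one complex. The climb comes out as a barrier of 5.5 kcal/mol, and the blind forecast of 3.0 kcal/mol for the barrier turned out 2.5 kcal/mol too low. The start is one located arrangement of the partners, in one conformer, which need not be the lowest.

The bonds to hydrogen come next. The reactant has N2-H2 at 1.04 Å at the reactant end and N6-H6 at 1.05 Å at the start of the path. Of the two bonds that break, N6-H6 at the transition state, 1.37 Å, is longer than N2-H2, 1.10 Å. GFN2-xTB provided the bond orders, of Wiberg's kind. In those terms the saddle point carries a bond order of 0.68 for N2-H2 in the transition state and a bond order of 0.34 for N6-H6. Two carbon-oxygen bonds show a bond order of 1.12 for C9-O3 and a bond order of 1.38 for O10-C5.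

The bonds that form remain. The optimised structure places O3-H6 at 1.14 Å in the transition state, and the guess of 1.15 Å for O3-H6 lay 0.01 Å too long. Beside this length stands a bond order of 0.52 for O3-H6. Next comes O3-H6 at 0.99 Å at the product end of the path. The other new bond has a bond order of 0.20 for H2-O10 at the transition state, and the products show H2-O10 at 1.00 Å at the end of the path. The saddle point itself has H2-O10 at 1.48 Å in the transition state, and the forecast of 1.35 Å for H2-O10 lay 0.13 Å too short. The potential was fitted to ωB97M-V with def2-TZVPD. A shift fitted to DFT on steps of this kind lowered the energy of the saddle point by three tenths of a kcal/mol. Zero-point energy is missing from the electronic energies, and a hydrogen moves in this step.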